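What do the reacting atoms carry in the reaction as drawn, `COc1ccc([C:5]#[N+:9][CH2-:8])cc1.FC[C:7]#[CH:6]>>COc1ccc([C:5]2=[N:9][CH2:8][CH:6]=[C:7]2CF)cc1`? In the ylide `[CH2-:8][N+:9]#[C:5]c1ccc(OC)cc1`, C5 carries a benzene ring with a methoxy group para to it. N9 is bonded to C5 and C8 and holds a formal plus charge. C8 is a methylene end with two hydrogens and a formal minus charge. In the alkyne `[CH:6]#[C:7]CF`, C6 is the terminal carbon and carries one hydrogen. C7 carries a fluoromethyl group. The fluorine stands on the carbon of that group, one atom away from C7.

What kind of step is this?

As drawn, from left to right, this step is a 1,3-dipolar cycloaddition of a nitrile ylide to an alkyne.

Which bonds form, and between which atoms? Two bonds form. C5-C7 joins the aryl-bearing end of the ylide to the substituted alkyne carbon. C8-C6 joins the methylene end of the ylide to the terminal alkyne carbon. The two ends of the alkyne are different, and the drawing pairs each of them with one particular end of the ylide.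

Does anything break? The drawing marks no bond as lost outright. C7-C6 is drawn triple in the alkyne and double in the product. The carbon-nitrogen bond next to the aryl group is likewise drawn triple in the ylide and double in the product.

What does the product look like? The structure `COc1ccc([C:5]2=[N:9][CH2:8][CH:6]=[C:7]2CF)cc1` has a five-membered ring. Going round it from C5, one meets N9, C8, C6 and C7, and C7 is bonded back to C5. The formal charges of the ylide are gone from this structure.

Where do the groups end up? The aryl group stays on C5 and the fluoromethyl group stays on C7, so these two groups stand on neighbouring ring atoms. C6 keeps its one hydrogen, and C8 keeps its two hydrogens and now has C6 as a neighbour. N9 carries no group in the ring and lies between C5 and C8.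

Counted from the complex of the two partners, the energies are electronic, at B3LYP-D3(BJ)/def2-SVP in the gas phase; how far a bond has come is measured by the share made of its change in Wiberg bond order from end to end of the path. 6.7 kcal/mol is the barrier, -88.7 kcal/mol the reaction energy. The saddle point in numbers: C5-C7 2.53 Å (bond order 0.18) and C8-C6 2.40 Å (bond order 0.23).

There the two forming bonds have come 19% of their way on the mean; in its class, 207 steps computed alike, the median is 19% and eight of ten lie between 16% and 20%: this step lies at that median. Cut in two at their median reaction energy, -86.8 kcal/mol, these steps stand so: the more downhill half has its saddle points at a median of 18%, the other half at 19%: within a point of each other: in this class the two halves do not part; this step is of the more downhill half. Its class beside two others computed alike, in the order of their median reaction energies; each gives that median and the median of how far the bonds have come at the saddle points: this step's class, 207 steps: -86.8 kcal/mol, 19%; a 6 pi electrocyclic ring closure, 176 steps: -22.7 kcal/mol, 40%; a 1,5-electrocyclisation of a vinyldiazo compound to a 3H-pyrazole, 81 steps: -4.2 kcal/mol, 41%. On a next step of this step's class allow for 3 points to either side of the class's median: eight of ten or more of its steps lie within that. At the more reliable ωB97M-V/def2-TZVP the median reaction energy for the 1,5-electrocyclisation of a vinyldiazo compound to a 3H-pyrazole would be about -11 kcal/mol in place of -4.2 kcal/mol.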